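`Cl[C:3]1=[CH:8][CH2:6][C:1](=[O:5])[CH2:7]1>>[O+:5]#[C-:1].Cl[C:3]([CH:8]=[CH2:6])=[CH2:7]`

`Fc1ccccc1[C:3]1=[CH:8][CH2:6][C:1](=[O:5])[CH2:7]1>>[O+:5]#[C-:1].Fc1ccccc1[C:3]([CH:8]=[CH2:6])=[CH2:7]`

Each of the two reactions drawn here, read from left to right, is a cheletropic loss of carbon monoxide from a cyclic ketone to a diene.

One change between the two: the chloro member has a chlorine on C3, and the 2-fluorophenyl member has a phenyl ring there, bonded to C3 through one ring carbon, with fluorine on the neighbouring ring carbon. Everything else in the drawings is identical. Each reactant is a five-membered ring ketone with one double bond in the ring. Ring order, for my notes: C1, which carries O5, then C6, C8, C3, C7, and back to C1. C6 and C7 are the two methylene carbons flanking the carbonyl, and C8 is the ring carbon with one hydrogen. Two bonds break, C6-C1 and C7-C1, and no bond forms between atoms that were unbonded. C8-C3 drops to a single bond. C6-C8 rises to a double bond, and so does C3-C7; C1-O5 rises to a triple bond. Where the group sits: on C3, which is bonded directly to C7, an atom that loses its bond to C1. C3 itself has neither of the breaking bonds. The products are carbon monoxide, from C1 and O5, and an open-chain diene with its carbons in the order C7, C3, C8, C6, the group still on C3, an inner carbon of the diene.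

The barriers are given in electronic energy, in the gas phase; the geometries come from B3LYP-D3(BJ)/def2-SVP for both levels; two barriers that lie 1.0 kcal/mol or less apart count as too close to call; the zero of both barriers is the reactant at its lowest located minimum.

At B3LYP/def2-SVP one finds a barrier of 54.3 kcal/mol for the chloro member and of 56.8 kcal/mol for the 2-fluorophenyl member, a gap of 2.5 kcal/mol with the chloro member as the lower.

For the chloro member the barrier at B3LYP-D3(BJ)/def2-SVP is 53.4 kcal/mol, for the 2-fluorophenyl member it is 55.6 kcal/mol, a gap of 2.2 kcal/mol with the chloro member as the lower.

Set against B3LYP/def2-SVP, B3LYP-D3(BJ)/def2-SVP moves the chloro member's barrier by -0.9 kcal/mol and the 2-fluorophenyl member's by -1.2 kcal/mol; with its sign, as the 2-fluorophenyl member's barrier less the chloro member's, the gap reads +2.5 kcal/mol and then +2.2 kcal/mol: a move of 0.3 kcal/mol.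

Among 320 counted pairs that 264 reactions of the class form, a gap moves by 0.3 kcal/mol in the median where a barrier moves by 1.0 kcal/mol (sizes alone), and by 0.6 kcal/mol or less in eight pairs of ten; among the 129 pairs with a called gap at B3LYP/def2-SVP the order is the same at B3LYP-D3(BJ)/def2-SVP for 110, the other way round for none and too close to call for 19; this pair is one of those counted.

As for a further pair of this class, the gap at B3LYP/def2-SVP carries over to B3LYP-D3(BJ)/def2-SVP as it is, within 0.6 kcal/mol in eight cases of ten; against a gap's 0.3 kcal/mol, a barrier's own median move is 1.0 kcal/mol: twice as much or more; how true either level is lies outside these numbers.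

This pair's gap moves by 0.3 kcal/mol, within the allowance of 0.6 kcal/mol; the order of the two holds, with the chloro member the lower at B3LYP/def2-SVP as at B3LYP-D3(BJ)/def2-SVP.

How often such an estimate holds was counted on some computed cases of the class; for further cases it may hold less often.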